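Start with what hangs on the reacting carbons. In `O=[C:8]=[CH:7]Cl`, C7 carries a chlorine and a hydrogen, and its neighbour C8 is the ketene carbon bearing the oxygen. In `CC[C:4](C)=[C:3]=O`, C4 carries an ethyl and a methyl group, and its neighbour C3 is again the carbon bearing the oxygen. The whole step is drawn as `O=[C:8]=[CH:7]Cl.CC[C:4](C)=[C:3]=O>>CC[C@@:4]1(C)[C:8](=O)[C@H:7](Cl)[C:3]1=O`. Two bonds form, C7-C3 and C8-C4. The product is a four-membered ring with its two carbonyl groups across from each other. The step drawn here, read from left to right, is a [2+2] cycloaddition of two ketenes to a cyclobutane-1,3-dione.

From the structures, the forecaster reasoned that the chlorine should make C8 a better electrophile. It reasoned that the ethyl and methyl groups should make C4 a good nucleophile toward C8. It argued that closing the ring onto C4 would cost energy, since that carbon becomes quaternary. Twisting two ketenes into a crossed arrangement should cost energy as well. It expected a barrier somewhat below that of two unsubstituted ketenes. For the overall change, the forecaster reasoned that trading two carbon-carbon pi bonds for two sigma bonds should pay well. It argued that the four-membered ring and the quaternary carbon would give part of that back.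

To set the terms, unless something else is named, an energy here is an electronic energy at ωB97M-V/def2-TZVP on geometries from B3LYP-D3(BJ)/def2-SVP in the gas phase, and a barrier is counted from the separated molecules. Getting over the saddle point takes a barrier in electronic energy above the separated molecules at ωB97M-V/def2-TZVP//B3LYP-D3(BJ)/def2-SVP in the gas phase that comes to 23.8 kcal/mol. On the height of that climb, the blind forecast of 29.0 kcal/mol for the barrier in electronic energy above the separated molecules at ωB97M-V/def2-TZVP//B3LYP-D3(BJ)/def2-SVP in the gas phase came out 5.2 kcal/mol too high.

Zero-point energy is the vibrational energy that a molecule keeps even in its lowest state. With it in the count, the climb is a barrier in electronic energy with zero-point energy above the separated molecules at ωB97M-V/def2-TZVP//B3LYP-D3(BJ)/def2-SVP in the gas phase that comes to 24.6 kcal/mol. Enthalpy gives a barrier in enthalpy above the separated molecules at ωB97M-V/def2-TZVP//B3LYP-D3(BJ)/def2-SVP in the gas phase that comes to 24.1 kcal/mol. Free energy comes next, with a barrier in free energy (harmonic, 1 atm) above the separated molecules at ωB97M-V/def2-TZVP//B3LYP-D3(BJ)/def2-SVP in the gas phase that comes to 37.1 kcal/mol. The low modes treated after Grimme give a barrier in free energy (low modes after Grimme, 1 atm) above the separated molecules at ωB97M-V/def2-TZVP//B3LYP-D3(BJ)/def2-SVP in the gas phase that comes to 37.8 kcal/mol. Changing the standard state gives a barrier in free energy (harmonic, 1 M) above the separated molecules at ωB97M-V/def2-TZVP//B3LYP-D3(BJ)/def2-SVP in the gas phase that comes to 35.2 kcal/mol. The Grimme treatment at that standard state gives a barrier in free energy (low modes after Grimme, 1 M) above the separated molecules at ωB97M-V/def2-TZVP//B3LYP-D3(BJ)/def2-SVP in the gas phase that comes to 35.9 kcal/mol.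

Now for the starting point of the count. From the second starting point, the calculation has a barrier in electronic energy above the complex of the two partners at ωB97M-V/def2-TZVP//B3LYP-D3(BJ)/def2-SVP in the gas phase that comes to 27.5 kcal/mol. In free energy, the same start gives a barrier in free energy (harmonic, 1 M) above the complex of the two partners at ωB97M-V/def2-TZVP//B3LYP-D3(BJ)/def2-SVP in the gas phase that comes to 30.8 kcal/mol. Counted from the complex of the two partners the barrier in electronic energy at B3LYP-D3(BJ)/def2-SVP in the gas phase is 5.8 kcal/mol higher than counted from the separated molecules. The depth of the complex is no sharp number here: in a double-zeta basis close partners borrow each other's basis functions, and that lowers both the complex and the transition state by a few kcal/mol against the separated molecules.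

The two ends of the step are separated by a -35.0 kcal/mol reaction energy in electronic energy between the separate, relaxed molecules of the two sides at ωB97M-V/def2-TZVP//B3LYP-D3(BJ)/def2-SVP in the gas phase. The blind forecast of -24.0 kcal/mol for the reaction energy in electronic energy between the separate, relaxed molecules of the two sides at ωB97M-V/def2-TZVP//B3LYP-D3(BJ)/def2-SVP in the gas phase came out 11.0 kcal/mol too high.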